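`C[Si](C)(C)/[CH:8]=[CH:2]\[O:9][CH2:6]/[CH:3]=[CH:1]/C`

Notes to self on what "the barrier" means for this rearrangement. The bonds that have to be made and broken: C8-C1 forms and O9-C6 breaks. Around them, C2-O9 rises to a double bond, C6-C3 rises to a double bond, C8-C2 drops to a single bond, and C3-C1 drops to a single bond. Full labelled reaction for reference: `C[Si](C)(C)/[CH:8]=[CH:2]\[O:9][CH2:6]/[CH:3]=[CH:1]/C>>C[Si](C)(C)[C@H:8]([C@@H:1](C)[CH:3]=[CH2:6])[CH:2]=[O:9]`.

Reading the reactant `C[Si](C)(C)/[CH:8]=[CH:2]\[O:9][CH2:6]/[CH:3]=[CH:1]/C`: C8 carries the trimethylsilyl group and is double-bonded to C2, C2 is attached to O9, O9 to the methylene C6, C6 to C3, and C3 is double-bonded to C1, which carries a methyl group. That chain has six atoms, C8, C2, O9, C6, C3, C1, and its two ends are the carbons that get joined. In the product `C[Si](C)(C)[C@H:8]([C@@H:1](C)[CH:3]=[CH2:6])[CH:2]=[O:9]` the oxygen sits in an aldehyde at C2, C6 is a terminal alkene carbon, and C8 and C1 are two neighbouring stereocentres. At the saddle point the reacting atoms form a ring of six atoms, and its shape is a boat.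

Questions for myself. How high is the saddle point above the reactant? How does that number move when the same geometries are re-evaluated with other functionals? What does a continuum solvent do to it?

Convention before any energy: what follows is electronic energy at ωB97M-V/def2-TZVP on geometries from B3LYP-D3(BJ)/def2-SVP in the gas phase wherever nothing else is named, with each barrier counted from the reactant at its lowest located minimum. For the climb to the boat saddle point the calculation gives a barrier of 37.7 kcal/mol in electronic energy above the reactant at its lowest located minimum at ωB97M-V/def2-TZVP//B3LYP-D3(BJ)/def2-SVP in the gas phase.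

Now the same stationary points at every level side by side: the barrier in electronic energy above the reactant at its lowest located minimum in the gas phase, always with the saddle point and the minima on both sides as optimised at B3LYP-D3(BJ)/def2-SVP, comes to 31.0 kcal/mol at B3LYP-D3(BJ)/def2-SVP, 39.3 kcal/mol at M06-2X/6-31G(d), 35.1 kcal/mol at PBE0-D3(BJ)/def2-SVP, 35.9 kcal/mol at ωB97X-D/6-311+G(d,p) and 37.7 kcal/mol at ωB97M-V/def2-TZVP.

Shifts against the geometry's own level, one at a time. Going from B3LYP-D3(BJ)/def2-SVP to PBE0-D3(BJ)/def2-SVP//B3LYP-D3(BJ)/def2-SVP, in electronic energy in the gas phase, raises the barrier, counted from the reactant at its lowest located minimum, by 4.1 kcal/mol. Going from B3LYP-D3(BJ)/def2-SVP to ωB97X-D/6-311+G(d,p)//B3LYP-D3(BJ)/def2-SVP, in electronic energy in the gas phase, raises the barrier, counted from the reactant at its lowest located minimum, by 4.9 kcal/mol. Going from B3LYP-D3(BJ)/def2-SVP to M06-2X/6-31G(d)//B3LYP-D3(BJ)/def2-SVP, in electronic energy in the gas phase, raises the barrier, counted from the reactant at its lowest located minimum, by 8.3 kcal/mol.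

Solvent comes at the end, as continuum models only. For toluene, going from the gas phase to a conductor-like polarizable continuum model of toluene at B3LYP-D3(BJ)/def2-SVP, in electronic energy, moves the barrier, counted from the reactant at its lowest located minimum, by 0.7 kcal/mol, which counts as about the same. With the other toluene model, going from the gas phase to the SMD (solvation model based on density) continuum model of toluene at B3LYP-D3(BJ)/def2-SVP, in electronic energy, moves the barrier, counted from the reactant at its lowest located minimum, by 0.4 kcal/mol, which counts as about the same. For acetonitrile, going from the gas phase to a conductor-like polarizable continuum model of acetonitrile at B3LYP-D3(BJ)/def2-SVP, in electronic energy, lowers the barrier, counted from the reactant at its lowest located minimum, by 1.4 kcal/mol. Computed with the other acetonitrile model, going from the gas phase to the SMD (solvation model based on density) continuum model of acetonitrile at B3LYP-D3(BJ)/def2-SVP, in electronic energy, moves the barrier, counted from the reactant at its lowest located minimum, by 0.9 kcal/mol, which counts as about the same.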